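`N#CC/[CH:6]=[CH:3]/[CH2:4][O:9][CH:2]=[CH2:1]>>N#CC[C@@H:6]([CH2:1][CH:2]=[O:9])[CH:3]=[CH2:4]`

`COC(=O)c1ccc(/[CH:6]=[CH:3]/[CH2:4][O:9][CH:2]=[CH2:1])cc1>>COC(=O)c1ccc([C@H:6]([CH2:1][CH:2]=[O:9])[CH:3]=[CH2:4])cc1`

Taken from left to right as drawn, the one reaction is a Claisen-type [3,3]-sigmatropic rearrangement of an allyl vinyl or allyl aryl ether, sulfide or amine and so is the other.

The cyanomethyl member and the 4-(methoxycarbonyl)phenyl member share one chain of six atoms, running C1, C2, O9, C4, C3, C6. On the left-hand side of each reaction stands an open-chain ether, in which O9 joins a vinyl unit, C1 and C2, to an allyl unit, C4, C3 and C6. On the right-hand side stands an aldehyde that also carries a terminal alkene, with C2 as the carbonyl carbon and C4 as the alkene end. The right-hand side has one new bond between the ends of the chain: C1-C6 forms. O9-C4 breaks. C2-O9 rises to a double bond, and C4-C3 rises to a double bond. C1-C2 drops to a single bond, and C3-C6 drops to a single bond.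

The one group that is changed stands on C6, an atom whose bonds change, on both sides of both reactions. On the left-hand side C6 is an alkene carbon bearing this group and one hydrogen; on the right-hand side it is a stereocentre bearing this group, one hydrogen, C1 and C3. In the cyanomethyl member a methylene carbon links C6 to the cyano group. In the 4-(methoxycarbonyl)phenyl member a benzene ring is bonded to C6, and the ester group stands para to that bond on the ring.

Neither kind of energy has structures of its own: structures and harmonic frequencies are those of B3LYP-D3(BJ)/def2-SVP; a difference of 1.0 kcal/mol or less is too close to call; above that, the lower reaction energy is the more negative or less positive one; the reaction energies compared come from the single level B3LYP-D3(BJ)/def2-SVP, for the gas phase; a reaction energy is, for both members, the difference between the reactant and the product, each at its lowest located minimum, left-hand side subtracted from right-hand side; free energy is meant at 298.15 K, with each molecule as an ideal gas at 1 atm. For the reaction energy in electronic energy the calculation returns -17.5 kcal/mol for the cyanomethyl member and -11.8 kcal/mol for the 4-(methoxycarbonyl)phenyl member; the two differ by 5.7 kcal/mol, with the cyanomethyl member the lower. The cyanomethyl member's reaction energy in free energy amounts to -17.3 kcal/mol, the 4-(methoxycarbonyl)phenyl member's to -11.7 kcal/mol; the cyanomethyl member's reaction energy is the lower of the two, by 5.6 kcal/mol. Subtracting the cyanomethyl member's reaction energy from the 4-(methoxycarbonyl)phenyl member's gives the energy of a formal exchange: the 4-(methoxycarbonyl)phenyl member's reaction forwards, the cyanomethyl member's backwards. From electronic energy to free energy, +0.2 kcal/mol is the shift of the cyanomethyl member's reaction energy and +0.1 kcal/mol that of the 4-(methoxycarbonyl)phenyl member's; with its sign, the difference is +5.7 kcal/mol before and +5.6 kcal/mol after the change, 0.1 kcal/mol apart. The count for this class covers 1,477 pairs built from 1,515 reactions: the median sizes are 0.7 kcal/mol for the shift of a reaction energy and 0.6 kcal/mol for the change of a difference; in eight pairs out of ten the change stays at 1.2 kcal/mol or less; of 1,083 pairs with a lower member in electronic energy, that member is still the lower in free energy in 939, the other one in none, and the call is too close in 144; that count includes this pair. On a further pair from this class, the difference in electronic energy is kept as the estimate in free energy, with 1.2 kcal/mol either way covering eight cases out of ten; in 939 of the 1,083 ranked pairs the lower member stays the same; the 0.6 kcal/mol of a difference compares with 0.7 kcal/mol for a reaction energy on its own: larger, though not double; the counts compare one setting with the other and give no verdict on the harmonic treatment. For this pair the rule is off by 0.1 kcal/mol, a miss within the 1.2 kcal/mol that covers eight pairs in ten; the ranking is the same both times: the cyanomethyl member lies lower in electronic energy and in free energy.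

How often such an estimate holds was counted on some computed cases of the class; for further cases it may hold less often.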